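The forecaster thought first of the boron atom in `C[B:7](C)[CH2:8]/[CH:1]=[CH:4]/c1ccncc1>>C[B:7](C)[C@H:4](c1ccncc1)[CH:1]=[CH2:8]` and of the empty p orbital on it. The step drawn here, read from left to right, is a 1,3-borotropic shift of an allylboron compound. On the left, B7 carries two methyl groups and is bonded to the methylene carbon C8. C8 is joined to C1, C1 is doubly bonded to C4, and C4 bears the pyridine ring. On the right, B7 stands on C4, which keeps its ring and its one hydrogen, and C1 is doubly bonded to C8, now a terminal methylene. B7-C4 forms and B7-C8 breaks, while C1-C4 drops to a single bond and C8-C1 rises to a double bond. Boron has three carbon neighbours on both sides of the arrow. The two methyl groups and the pyridine ring keep all their bonds as drawn.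

The forecaster reasoned that the empty orbital would reach over the allyl pi system. The forecaster pictured a cyclic arrangement of B7, C8, C1 and C4 in which both bonds to boron would be partial. The forecaster judged this shift intrinsically easy, because the orbital should keep good overlap with the allyl system all the way across. The substituents were expected to work against the forward direction. The forecaster argued that the reactant would benefit from conjugation between its double bond and the pyridine ring. The product should lose that conjugation, since its double bond would be terminal and isolated. Boron on a secondary carbon that also holds the ring should add a further cost on the product side. The forecaster concluded that the forward step should be uphill in free energy. The barrier should then stand above the intrinsic value. The transition state should also be displaced toward the product side, and the forecaster expected it to be late. The forecaster inferred from all this a definite barrier in free energy, a definite partial length for B7-C4 and a definite partial length for B7-C8.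

The question of height comes first. The level is PBE0-D3(BJ)/def2-SVP//B3LYP-D3(BJ)/def2-SVP in the gas phase and the energies are given in free energy (low modes after Grimme, 1 atm), unless something else is named; a barrier is counted from the minimum at the reactant end of the path. The step as drawn carries a reaction energy in free energy (low modes after Grimme, 1 atm) between the minima at the two ends of the path at PBE0-D3(BJ)/def2-SVP//B3LYP-D3(BJ)/def2-SVP in the gas phase that comes to 5.3 kcal/mol. Two continuum media can be set beside the gas phase. Going from the gas phase to the SMD (solvation model based on density) continuum model of acetonitrile at B3LYP-D3(BJ)/def2-SVP, in electronic energy, moves the barrier, counted from the reactant at its lowest located minimum, by 0.2 kcal/mol, which counts as about the same. Going from the gas phase to the SMD (solvation model based on density) continuum model of toluene at B3LYP-D3(BJ)/def2-SVP, in electronic energy, moves the barrier, counted from the reactant at its lowest located minimum, by 0.3 kcal/mol, which counts as about the same. The choice of functional and basis set is the next matter. The barrier in free energy (low modes after Grimme, 1 atm) above the minimum at the reactant end of the path in the gas phase, always with the saddle point and the minima on both sides as optimised at B3LYP-D3(BJ)/def2-SVP, comes to 18.0 kcal/mol at B3LYP-D3(BJ)/def2-SVP, 14.8 kcal/mol at ωB97M-V/def2-TZVP, 16.2 kcal/mol at ωB97X-D/6-311+G(d,p), 14.9 kcal/mol at ωB97X-D/def2-SVP and 12.7 kcal/mol at PBE0-D3(BJ)/def2-SVP. The blind forecast of 16.0 kcal/mol for the barrier in free energy (low modes after Grimme, 1 atm) above the minimum at the reactant end of the path at PBE0-D3(BJ)/def2-SVP//B3LYP-D3(BJ)/def2-SVP in the gas phase came out 3.3 kcal/mol too high.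

The geometry of the saddle point comes next. The calculation locates it with a single imaginary frequency of 260i cm-1, and along the path the bonds change in one stage. For the new bond to boron, the path ends with a B7-C4 distance of 1.61 Å at the product end of the path, and the saddle point shows a B7-C4 distance of 1.78 Å at the transition state. The forecast of 2.05 Å for B7-C4 came out 0.27 Å too long. For the breaking bond, the path starts with a B7-C8 distance of 1.59 Å at the reactant end of the path, and the saddle point shows a B7-C8 distance of 1.95 Å at the transition state. The forecast of 2.20 Å for B7-C8 came out 0.25 Å too long.

The electronic description of the same structure follows. The charges are IAO charges and the bond orders are of Wiberg's kind, in the IAO basis, at B3LYP-D3(BJ)/def2-SVP. The two bonds to boron stand at a B7-C4 bond order of 0.61 at the transition state and a B7-C8 bond order of 0.48. Within the allyl unit the saddle point has a C8-C1 bond order of 1.38 and a C1-C4 bond order of 1.16. Boron carries a charge of 0.36 e on B7 at the reactant end of the path and a charge of 0.21 e on B7 at the transition state. The carbon that boron leaves carries a charge of -0.38 e on C8 at the reactant end of the path and a charge of -0.29 e on C8 at the transition state.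

The motion across the saddle point can be read from the imaginary mode. B7-C4 makes up 25% of the stretching of the two forming and breaking bonds in the imaginary mode, and B7-C8 makes up 75% of the stretching of the two forming and breaking bonds in the imaginary mode. How far along the path does the saddle point stand? B7-C4 has made 66% of its change in bond order at the transition state, and B7-C8 has made 52% of its change in bond order. The two forming and breaking bonds have made 59% of their change in bond order on average, with a synchronicity of 0.88 at the transition state. The blind forecast that the transition state would be late does not hold: the saddle point is central.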